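`N[C:9](=O)[C:5](N)=O.C/[CH:2]=[CH:3]/N`

Which bonds have to be made and broken among C2, C3, C5 and C9? You read that off the drawing: `N[C:9](=O)[C:5](N)=O.C/[CH:2]=[CH:3]/N>>C[CH:2]([C:9](N)=O)[CH:3](N)[C:5](N)=O`. The class of this step gathers steps that start from two molecules, drawn from a public data set and recomputed at one level, in each of which, as here, two carbon-carbon bonds form, a carbon-carbon bond breaks and a carbon-carbon double bond becomes a single bond. The sorting looks at the changing bonds and at which of them share an atom, at nothing beyond in the molecules; the members hold up to 10 non-hydrogen atoms.

Now the molecules themselves. What is the first one? It is oxamide: two amide carbons, C5 and C9, bonded directly to each other, and each of them carries a carbonyl oxygen and an amino group. The two amide carbons are alike as drawn, and the labels tell them apart. What is the second one? It is a three-carbon alkene, drawn trans, with its double bond between C2 and C3. C2 carries a methyl group and one hydrogen; C3 carries an amino group and one hydrogen.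

Where do you begin with the changes? Begin at C5-C9, the single bond between the two amide carbons: it breaks. Where does each amide carbon end up? C5 goes to the alkene carbon with the amino group, and C3-C5 forms. C9 goes to the alkene carbon with the methyl group, and C2-C9 forms. Meanwhile C3-C2 drops to a single bond. At the saddle point, the reacting atoms form a ring of four atoms.

What is new in the product? C2 now bears the methyl group, a hydrogen and the amide carbon C9. C3 now bears the amino group, a hydrogen and the amide carbon C5.

B3LYP-D3(BJ)/def2-SVP for energies, geometries and harmonic frequencies alike, ideal gases at 298.15 K and 1 atm each; in this class two molecules meet at the saddle point, and barriers count from the separated molecules. Zero-point energy, thermal enthalpy and entropy all change on the way up; the first two changes, and minus the temperature times the third, make the electronic barrier a free energy of activation. For this step the calculation gives 48.1 kcal/mol in electronic energy and 62.5 kcal/mol in free energy: its correction is +14.4 kcal/mol. By itself the entropy term is +14.2 kcal/mol: two molecules that moved freely are one unit at the saddle point, and that motion is now vibration. In the 186 steps counted for this class the median correction is +13.8 kcal/mol, four in five from +12.2 kcal/mol to +15.2 kcal/mol; this step's correction lies inside that range. The rule to carry over: electronic barrier plus 13.8 kcal/mol gives the barrier in free energy, within 1.6 kcal/mol for at least four in five counted steps. Checked on this step itself: 61.9 kcal/mol from the rule, 62.5 kcal/mol from the calculation, a distance of 0.6 kcal/mol, inside the margin.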